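`C[C:4]1=[C:6](c2cc(F)cc(F)c2)[CH2:3][CH:10]=[CH:1][CH2:5]1>>C[c:4]1[c:6](-c2cc(F)cc(F)c2)[cH:3][cH:10][cH:1][cH:5]1.[H][H]`

`C[Si](C)(C)O[C:6]1=[C:4](C)[CH2:5][CH:1]=[CH:10][CH2:3]1>>C[Si](C)(C)O[c:6]1[c:4](C)[cH:5][cH:1][cH:10][cH:3]1.[H][H]`

The two reactions drawn here belong to one class: read from left to right, each is a loss of dihydrogen from a cyclohexa-1,4-diene to an arene.

The 3,5-difluorophenyl member and the trimethylsiloxy member start from the same six-membered carbon ring, with two double bonds and a methyl group on it. C4 carries the methyl group and is double-bonded to C6. C6 is joined to C3, C3 to C10, C10 is double-bonded to C1, C1 is joined to C5, and C5 closes the ring back to C4. C3 and C5 each hold two hydrogens, and two ring atoms separate them on either side.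

In both members, the C3-H3 and C5-H5 bonds break and a new H3-H5 bond forms. Inside the ring, C3-C6, C3-C10, C4-C5 and C5-C1 gain double-bond character, while C6-C4 and C1-C10 lose it.

The one group that changes sits on C6. In the 3,5-difluorophenyl member it is a benzene ring bearing two fluorines, joined to C6 through a ring carbon. In the trimethylsiloxy member it is an oxygen on C6, and that oxygen carries a silicon with three methyl groups. C6 keeps this group throughout and has no hydrogen of its own. It is bonded directly to C3, which gives up H3, while C5 is reached through C4.

The 3,5-difluorophenyl member ends as a biaryl, with the methyl group and the difluorophenyl ring on neighbouring carbons. The trimethylsiloxy member ends as a benzene ring with its methyl and trimethylsiloxy groups on neighbouring carbons. Each also gives dihydrogen.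

No lower barrier is named where the two lie within 1.0 kcal/mol; the energies at both levels rest on the geometries optimised at B3LYP-D3(BJ)/def2-SVP; for either member a barrier is the height above the reactant at its lowest located minimum; all barriers here are electronic energies in the gas phase.

At M06-2X/def2-TZVP the calculation gives 49.8 kcal/mol for the 3,5-difluorophenyl member and 52.0 kcal/mol for the trimethylsiloxy member, a gap of 2.2 kcal/mol with the 3,5-difluorophenyl member as the lower.

At ωB97M-V/def2-TZVP, the 3,5-difluorophenyl member has a barrier of 49.2 kcal/mol and the trimethylsiloxy member one of 51.1 kcal/mol; between the two lies a gap of 1.9 kcal/mol, the 3,5-difluorophenyl member being the lower.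

From M06-2X/def2-TZVP to ωB97M-V/def2-TZVP the 3,5-difluorophenyl member's barrier moves by -0.6 kcal/mol and the trimethylsiloxy member's by -0.9 kcal/mol; the gap, the trimethylsiloxy member's barrier less the 3,5-difluorophenyl member's, goes from +2.2 kcal/mol to +1.9 kcal/mol: a move of 0.3 kcal/mol.

Across 107 counted pairs of 71 reactions in this class, a single barrier moves by a median of 0.6 kcal/mol, the gap of a pair by a median of 0.2 kcal/mol, signs left aside; eight of ten gaps stay within 0.4 kcal/mol; of the 44 pairs whose gap is called at M06-2X/def2-TZVP, the order at ωB97M-V/def2-TZVP is the same in 41, the reverse in none and too close to call in 3; the count takes in this pair too.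

As for a further pair of this class, carry the gap over from M06-2X/def2-TZVP to ωB97M-V/def2-TZVP unchanged and allow 0.4 kcal/mol, which covers eight cases of ten; the barriers themselves move at least twice as far: 0.6 kcal/mol in the median against 0.2 kcal/mol; the 0.4 kcal/mol comes from the spread of the gaps' moves and says nothing of the error of either level.

This pair's own move of the gap, 0.3 kcal/mol, lies within the 0.4 kcal/mol that covers eight cases of ten; the 3,5-difluorophenyl member has the lower barrier at M06-2X/def2-TZVP and at ωB97M-V/def2-TZVP alike: the order holds.

How often such an estimate holds was counted on some computed cases of the class; for further cases it may hold less often.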